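A: On seeing `C[C@@H:8]1[CH:2]=[C:1](Oc2ccccc2)[CH2:5][S:9]1(=O)=O>>C/[CH:8]=[CH:2]\[C:1](Oc1ccccc1)=[CH2:5].O=[S:9]=O`, the forecaster thought of one motion in which C8-S9 and C5-S9 would stretch at once.

B: What does the drawing itself give?

A: The reactant is a five-membered ring that holds a sulfone. C8 bears the methyl group, C1 bears the phenoxy group, and C5 is a plain methylene. C8-S9 and C5-S9 break. C2-C1 drops to a single bond, while C8-C2 and C1-C5 rise to double bonds. The step drawn here, read from left to right, is a cheletropic loss of sulfur dioxide from a 3-sulfolene to a diene.

B: Would the two breaking bonds behave alike?

A: The forecaster reasoned that they would differ. It argued that the methyl group on C8 should stabilise the radical or cation character developing there. C5 would have no such help as a plain methylene. The forecaster concluded that C8-S9 would be the more advanced bond, stretched noticeably beyond C5-S9.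

B: And the height of the climb?

A: The forecaster reasoned that two strong carbon-sulfur bonds would be partly broken before the new conjugation paid anything back. It expected the methyl group and the phenoxy group each to shave a little off the barrier. It expected the cis placing of the methyl group to take some of that back.

B: What look did it give the transition state?

A: The forecaster judged it central because the bonds would be only partly stretched and the diene only partly formed.

B: Then the geometry, one bond at a time. What about the methyl side?

A: The calculation has C8-S9 measuring 1.86 Å at the reactant end of the path and C8-S9 measuring 2.48 Å at the transition state. The forecast of 2.55 Å for C8-S9 is 0.07 Å longer than the calculated value and counts as a hit.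

B: And the methylene side?

A: The optimised structures show C5-S9 measuring 1.83 Å at the reactant end of the path and C5-S9 measuring 2.17 Å at the transition state. The forecast of 2.35 Å for C5-S9 is 0.18 Å longer than the calculated value.

B: How far have the bonds come in electronic terms?

A: For that, bond orders are Wiberg bond orders in the IAO basis and charges are IAO charges, at B3LYP-D3(BJ)/def2-SVP. The breaking bonds carry a C8-S9 bond order of 0.26 at the transition state and a C5-S9 bond order of 0.44. The carbon frame carries a C8-C2 bond order of 1.41, a C1-C5 bond order of 1.25 and a C2-C1 bond order of 1.41.

B: As a share of the whole way?

A: C8-S9 has covered 65% of the way to its product bond order, and C5-S9 has covered 45% of the way to its product bond order. The two breaking bonds have made 55% of their change in bond order on average. The step has a synchronicity of 0.81 at the transition state. The blind forecast that the transition state would be central holds: this is a central transition state.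

B: That leaves the energies.

A: Here barriers are counted from the minimum at the reactant end of the path; unless something else is named they are given in free energy (harmonic, 1 M), in the gas phase, at ωB97M-V/def2-TZVP//B3LYP-D3(BJ)/def2-SVP. The overall balance is a 10.2 kcal/mol reaction energy in free energy (harmonic, 1 M) between the minima at the two ends of the path at ωB97M-V/def2-TZVP//B3LYP-D3(BJ)/def2-SVP in the gas phase. The climb itself comes out as a 32.8 kcal/mol barrier in free energy (harmonic, 1 M) above the minimum at the reactant end of the path at ωB97M-V/def2-TZVP//B3LYP-D3(BJ)/def2-SVP in the gas phase. The blind forecast of 32.0 kcal/mol for the barrier in free energy (harmonic, 1 M) above the minimum at the reactant end of the path at ωB97M-V/def2-TZVP//B3LYP-D3(BJ)/def2-SVP in the gas phase lies 0.8 kcal/mol under the calculated value and counts as a hit.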